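Look at the two reactants as drawn, `O=[N+]([O-])c1cccc(/[N:5]=[CH:2]/[O:8][c:3]2ccccc2)c1` and `COc1cccc(/[N:5]=[CH:2]/[O:8][c:3]2ccccc2)c1`. Four atoms do the work here: N5, C2, O8 and C3. C2 carries one hydrogen and sits between N5 and O8. O8 holds a plain phenyl ring through its carbon C3, and N5 carries a second ring. What has to happen? The phenyl ring moves from oxygen to nitrogen: C3-N5 forms, C3-O8 breaks, and you arrive at the formamide `O=CN(c1ccccc1)c1cccc([N+](=O)[O-])c1` or `COc1cccc(N(C=O)c2ccccc2)c1`.

Where is the one change? It sits on the ring at N5, meta to the carbon that bears N5: a nitro group in one member, a methoxy group in the other. That is further off, on no atom that gains or loses a bond.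

What would you say from the structures alone? The forecaster pictured N5 attacking C3 and expected the barrier to depend on how nucleophilic N5 would be. The forecaster reasoned that only the substituent on the ring at N5 would tune that nucleophilicity. It expected the meta methoxy group to leave the nitrogen lone pair nearly unchanged. It expected the meta nitro group to pull electron density out of the ring and lower the energy of that lone pair. A poorer nucleophile should meet a higher-lying transition state, so the forecaster expected the higher barrier for the 3-nitrophenyl member and the lower one for the 3-methoxyphenyl member. The forecaster also expected the effect to travel only inductively, which would keep the gap moderate.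

A word on the convention: barriers are counted from the reactant at its lowest located minimum; unless something else is named they are given in electronic energy, in the gas phase, at ωB97M-V/def2-TZVP//B3LYP-D3(BJ)/def2-SVP. As for the order of the two members, the blind forecast that the 3-methoxyphenyl member would have the lower barrier holds: the barrier in electronic energy above the reactant at its lowest located minimum at ωB97M-V/def2-TZVP//B3LYP-D3(BJ)/def2-SVP in the gas phase for the 3-methoxyphenyl member, 44.4 kcal/mol, is lower than that for the 3-nitrophenyl member, 46.9 kcal/mol. The blind forecast of 3.0 kcal/mol for the gap by which the 3-methoxyphenyl member would lie below the other, both barriers taken in electronic energy above the reactant at its lowest located minimum at ωB97M-V/def2-TZVP//B3LYP-D3(BJ)/def2-SVP in the gas phase, came out 0.5 kcal/mol too large, which counts as a hit. Set the two members side by side, and the barrier in electronic energy above the reactant at its lowest located minimum at ωB97M-V/def2-TZVP//B3LYP-D3(BJ)/def2-SVP in the gas phase of the 3-nitrophenyl member lies 2.5 kcal/mol above that of the 3-methoxyphenyl member.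

Now open each transition state, and keep in mind that by bond order is meant the Wiberg bond order in the IAO basis, by charge the IAO charge, at B3LYP-D3(BJ)/def2-SVP. What of the bond that N5 makes and the bond that O8 gives up? The optimised saddle point shows 1.93 Å for C3-N5 and 1.82 Å for C3-O8 at the transition state of the 3-nitrophenyl member. Its counterpart shows 1.90 Å for C3-N5 and 1.78 Å for C3-O8 at the transition state of the 3-methoxyphenyl member.

Take the nitrogen's side and the charges on the reacting atoms. The two members are about the same in the C3-N5 distance, the charge on C3, the charge on O8 and the charge on N5, all at the transition state. And the carbon-oxygen bond? C3-O8 at the transition state of the 3-methoxyphenyl member, 1.78 Å, is shorter than that bond at the transition state of the 3-nitrophenyl member, 1.82 Å.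

How evenly do the two bonds change? At the transition state of the 3-nitrophenyl member, C3-O8 and C3-N5 are about equally far along, and at the transition state of the 3-methoxyphenyl member, C3-O8 and C3-N5 are about equally far along. Where on the path does the saddle point sit? The transition state is central in both members.

Where does the step end? The reaction energy in electronic energy between the separate, relaxed molecules of the two sides at ωB97M-V/def2-TZVP//B3LYP-D3(BJ)/def2-SVP in the gas phase for the 3-nitrophenyl member, -16.2 kcal/mol, is higher than that for the 3-methoxyphenyl member, -17.8 kcal/mol.

One more pair of energies remains for you to compare. The calculation arrives at a barrier for the 3-nitrophenyl member of 45.1 kcal/mol in electronic energy above the reactant at its lowest located minimum at B3LYP-D3(BJ)/def2-SVP in the gas phase. Beside it stands a barrier for the 3-methoxyphenyl member of 44.1 kcal/mol in electronic energy above the reactant at its lowest located minimum at B3LYP-D3(BJ)/def2-SVP in the gas phase.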